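In `CC(=C\C(F)(F)F)/[CH:5]=[CH:8]\[CH:1]=[CH:4]/[CH3:9]>>C/C(=C\C(F)(F)F)[CH2:5]/[CH:8]=[CH:1]\[CH:4]=[CH2:9]`, the bond H9-C5 forms and the bond H9-C9 breaks, carrying one hydrogen atom from one end of a chain of five carbons, C9, C4, C1, C8 and C5, to the other. The reactant is an open-chain triene. C9 is a methyl carbon on C4; C4 stands in a double bond to C1, a single bond joins C1 to C8, and C8 stands in a double bond to C5. C4, C1 and C8 each bear one hydrogen and no other group. C5 bears one hydrogen and is attached to a carbon that carries a methyl group and is double-bonded to another carbon, and this last carbon bears a trifluoromethyl group. Along the chain, C4-C1 drops to a single bond and C9-C4 rises to a double bond; C8-C5 drops to a single bond and C1-C8 rises to a double bond. In the product, C9 is a methylene end of a new diene, and C5 is a saturated carbon with two hydrogens, the former H9 among them.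

A card (the numbers of one class's reactions, counted together) of this reaction's class rests on 33 reactions that we have computed ourselves; each is, as drawn, a [1,5]-sigmatropic hydrogen shift; these reactions all start from a 7-substituted open-chain heptatriene, or a hepta-1,3,5-triene whose carbon 7 is the saturated end with two groups at positions 6 and 7, 2 and 7, or 1 and 2; the card takes, of each reaction, the path that forms a new double bond in the (Z) form. All energies here are electronic, at ωB97M-V/def2-TZVP//B3LYP-D3(BJ)/def2-SVP in the gas phase, and a barrier is measured from the minimum at the reactant end of the path. From 33.7 kcal/mol to 37.8 kcal/mol run the middle eight tenths of the card's barriers; the median of all is 36.2 kcal/mol. For a member left out, the estimate by the others' median lies 1.2 kcal/mol from its calculated barrier on the mean; it comes within two kcal/mol for 76% of the members. For this reaction the estimate, the median of the other members, is 36.1 kcal/mol. Calculated, this reaction's barrier is 37.5 kcal/mol. The range of eight in ten of the card's barriers has this one inside it. By 1.4 kcal/mol the estimate is too low: a miss about as large as the card's mean error, 1.2 kcal/mol. At the saddle point, the card has H9-C5 between 1.45 Å and 1.48 Å in eight of ten reactions and estimates 1.47 Å; calculated: 1.46 Å; the card has H9-C9 between 1.41 Å and 1.44 Å in eight of ten reactions and estimates 1.42 Å; calculated: 1.44 Å.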